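`N#CC[C:9](CC#N)=[S+:6][O-:2].c1coc([C:8]#[CH:4])n1`

Look at the two partners before anything else, and start with what stands around the reacting atoms. On one side you have a carbon, C9, that carries two cyanomethyl groups: each is a methylene with a cyano group on its end. C9 is double-bonded to a sulfur, S6, and S6 carries an oxygen, O2. As drawn, S6 has a formal positive charge and O2 a formal negative one. On the other side you have an alkyne. Its inner carbon, C8, is bonded to an oxazole ring, at the ring carbon between the ring oxygen and the ring nitrogen. Its outer carbon, C4, carries a hydrogen.

Written out, the reaction is `N#CC[C:9](CC#N)=[S+:6][O-:2].c1coc([C:8]#[CH:4])n1>>N#CC[C:9]1(CC#N)[S:6][O:2][CH:4]=[C:8]1c1ncco1`.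

What has to happen between those two drawings? Compare the connections. In the product C9 is bonded to C8 and O2 is bonded to C4, so two bonds form, and they tie the two ends of the carbon-sulfur-oxygen unit to the two alkyne carbons. Which end goes where? The carbon end, C9, takes the oxazole-bearing C8, and the oxygen end, O2, takes the hydrogen-bearing C4. C9-S6 drops to a single bond, and C8-C4 drops to a double bond. S6-O2 is drawn as a single bond on both sides. You will also notice that the product carries no formal charges.

Now count the new ring in the product: C9, S6, O2, C4 and C8, five atoms. The oxazole ring stands on C8, and C9 has four single bonds, two of them to its cyanomethyl groups. At the saddle point, too, the reacting atoms form a ring of five atoms. How high is that saddle point?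

No structure was relaxed in a solvent: each number there rests on single points at the gas-phase geometries and is set against the gas phase; energies are electronic, at B3LYP-D3(BJ)/def2-SVP, the barrier counted from the complex of the two partners; 0.5 kcal/mol or less counts as about the same. For this addition of the two partners, the calculation finds a barrier of 18.9 kcal/mol in the gas phase. With the conductor-like model, acetonitrile raises the barrier by 0.9 kcal/mol; toluene raises it by 0.5 kcal/mol: the second counts as about the same as in the gas phase. With SMD, acetonitrile raises the barrier by 0.6 kcal/mol; toluene raises it by 0.5 kcal/mol: the second counts as about the same as in the gas phase. Which of the two continuum models is used, the conductor-like one or SMD, moves the barrier by no more than 0.5 kcal/mol for either solvent. Charges are IAO charges. The labelled atoms are C9, S6 and O2 of the sulfur-bearing partner and C8 and C4 of the alkyne: C9-C8 and O2-C4 form, C9-S6 drops to a single bond and C8-C4 drops to a double bond. The labelled atoms bear 0.40 e less charge, whatever its sign, at the transition state than at the reactant end of the path. Take 100 steps computed alike whose labelled atoms bear over 0.10 e less charge, signs aside, at the transition state: acetonitrile in the conductor-like model lowers the barrier in 31 of them, leaves it about the same in 36 and raises it in 33; this step is among the 33 with the higher barrier; in SMD acetonitrile raises this step's barrier. Oxidised sulfur needs a larger basis than def2-SVP. This step's gas-phase barrier is better taken from ωB97M-V/def2-TZVP, which on the same geometries gives 26.6 kcal/mol.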